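Where does the barrier of this step stand among its like, and what do I allow for on a next one?

Begin with the groups at the reacting atoms, as the drawing has them: `CC[C:2]#[N+:1][O-:8].O=C/[CH:6]=[CH:5]/c1ccco1>>CC[C:2]1=[N:1][O:8][C@@H:6](C=O)[C@@H:5]1c1ccco1`.

The step drawn here, read from left to right, is a 1,3-dipolar cycloaddition of a nitrile oxide to an alkene.

Look at the nitrile oxide. Its carbon, C2, carries an ethyl group and is joined by a triple bond to N1, which has a positive formal charge. N1 in turn holds O8, which has a negative formal charge. The alkene partner is a chain of three carbons ending in a furan ring. C5 and C6 share the double bond, which is drawn trans, and each bears one hydrogen. C6 carries the aldehyde group. C5 carries the furan ring, attached through the ring carbon beside the furan oxygen.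

Two bonds form in this step. C2-C5 joins the nitrile oxide carbon to the alkene carbon bearing the furan ring, and O8-C6 joins the oxygen to the alkene carbon bearing the aldehyde group. C5-C6 drops to a single bond. C2-N1, triple on the left, is drawn as a double bond on the right. The formal charges on N1 and O8 are gone from the drawing. The ethyl group, the aldehyde group and the furan ring stay on the atoms that carried them. What is new in the product is the five-membered ring of C2, N1, O8, C6 and C5, with C5 and C6 drawn as stereocentres.

The geometries come from B3LYP-D3(BJ)/def2-SVP; the barriers, electronic energies in the gas phase, count from the separated molecules.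

This step's barrier reads 8.3 kcal/mol at B3LYP-D3(BJ)/def2-SVP and 12.7 kcal/mol at B3LYP-D3(BJ)/def2-TZVP, a move by +4.4 kcal/mol.

Its class, 1,453 steps computed alike, has a median of +2.9 kcal/mol for that change, with eight of ten from +2.1 kcal/mol to +4.0 kcal/mol: this step lies over the upper end of that span.

A next step of this class computed alike: its barrier at B3LYP-D3(BJ)/def2-SVP plus the class's median, give or take 1.1 kcal/mol, is what to expect at B3LYP-D3(BJ)/def2-TZVP: it held in eight of ten or more of these steps.

This step's own sum, 11.2 kcal/mol, misses its barrier at B3LYP-D3(BJ)/def2-TZVP by 1.5 kcal/mol: more than the allowance.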